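Both paths you will meet today start from the same two molecules, and here they are: `c1ccc([C:2]#[N+:5][S-:1])cc1` and `COC[C:8](C)=[CH2:9]`. Look at the sulfur-bearing molecule. A phenyl group stands on C2, C2 is bonded to N5, and N5 is bonded to S1, drawn with a plus on N5 and a minus on S1. What about the other molecule? It has one double bond, C8-C9; C8 carries a methyl group and a methoxymethyl group, and C9 is a bare methylene end. What happens to these atoms on both paths? C2 and S1 each take up a new bond to one of the two alkene carbons, C8-C9 drops to a single bond, and C2-N5, drawn triple at the start, is drawn double in the product. Two bonds form on each path. The product of either path has a five-membered ring, and that ring holds one sulfur, one nitrogen and three carbons.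

Where do the paths part? At the choice of which alkene carbon meets C2 and which meets S1. On the path we call substituted carbon at carbon, C2-C8 forms and S1-C9 forms: `c1ccc([C:2]#[N+:5][S-:1])cc1.COC[C:8](C)=[CH2:9]>>COC[C@:8]1(C)[C:2](c2ccccc2)=[N:5][S:1][CH2:9]1`. On the path we call substituted carbon at sulfur, C2-C9 forms and S1-C8 forms: `c1ccc([C:2]#[N+:5][S-:1])cc1.COC[C:8](C)=[CH2:9]>>COC[C@@:8]1(C)[S:1][N:5]=[C:2](c2ccccc2)[CH2:9]1`. You can check this on the drawn products. With the substituted carbon at carbon, C8 is bonded to C2 in the ring; with the substituted carbon at sulfur, C8 is bonded to S1. Three questions are open now. How far has each path come at its transition state? How high is each barrier? And what sets the two transition states apart?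

Before we follow the bonds, a word on the yardstick: bond orders are Wiberg bond orders in the IAO basis and charges are IAO charges, at B3LYP-D3(BJ)/def2-SVP. Start with the substituted carbon at carbon path. How far have C2-C8 and S1-C9 come? The two forming bonds have made 31% of their change in bond order on average at the transition state of the substituted carbon at carbon path. At the transition state of the substituted carbon at carbon path, S1-C9 and C2-C8 are about equally far along, and the path has a synchronicity of 0.94 at the transition state of the substituted carbon at carbon path. Now the substituted carbon at sulfur path, with C2-C9 and S1-C8 as its new bonds. The two forming bonds have made 26% of their change in bond order on average at the transition state of the substituted carbon at sulfur path, and this path has a synchronicity of 0.89 at the transition state of the substituted carbon at sulfur path. Where do the saddle points stand along their paths? The transition state is early in both paths.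

Now the energies, and the convention comes in here: unless something else is named, barriers are counted from the separated molecules and given in electronic energy, in the gas phase, at ωB97M-V/def2-TZVP//B3LYP-D3(BJ)/def2-SVP. How high are the two barriers in the calculation? Going from the substituted carbon at sulfur path to the substituted carbon at carbon path raises the barrier in electronic energy above the separated molecules at ωB97M-V/def2-TZVP//B3LYP-D3(BJ)/def2-SVP in the gas phase by 1.9 kcal/mol, from 10.4 kcal/mol to 12.3 kcal/mol. And where does that leave the two paths? The substituted carbon at sulfur path is favoured over the substituted carbon at carbon path, of the paths computed. What about the far ends of the two paths? The reaction energy in electronic energy between the separate, relaxed molecules of the two sides at ωB97M-V/def2-TZVP//B3LYP-D3(BJ)/def2-SVP in the gas phase on the substituted carbon at carbon path, -48.7 kcal/mol, is higher than that on the substituted carbon at sulfur path, -53.2 kcal/mol. A second pair of barriers is worth seeing beside the first: the barrier in electronic energy above the separated molecules at B3LYP-D3(BJ)/def2-SVP in the gas phase on the substituted carbon at sulfur path, 5.4 kcal/mol, is lower than that on the substituted carbon at carbon path, 8.5 kcal/mol.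

Now put the two transition states side by side, atom by atom. What does the carbon that bears the phenyl group carry? The charge on C2 at the transition state of the substituted carbon at carbon path, 0.09 e, is more negative than that at the transition state of the substituted carbon at sulfur path, 0.12 e. Turn to the alkene carbons, and you find a charge of -0.03 e on C8 at the transition state of the substituted carbon at carbon path and a charge of -0.29 e on C9. Change paths and the same two atoms, C8 and then C9, show a charge of 0.03 e on C8 at the transition state of the substituted carbon at sulfur path and a charge of -0.33 e on C9. And what does the sulfur carry? The charge on S1 at the transition state of the substituted carbon at carbon path, 0.05 e, is more positive than that at the transition state of the substituted carbon at sulfur path, 0.01 e. Does the charge on S1 go along with the barrier here? In this pair the lower barrier in electronic energy above the separated molecules at ωB97M-V/def2-TZVP//B3LYP-D3(BJ)/def2-SVP in the gas phase goes with the less positive charge on S1 at the transition state.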